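Student: In `C[N:4]([CH:3]=O)[NH:5]N>>C/[N:4]=[N:5]/N.O=[CH2:3]`, of all the reacting atoms, is it the hydrogen on the nitrogen next to the formylated one whose charge changes most toward negative on the way to the transition state?

Tutor: The reactant `C[N:4]([CH:3]=O)[NH:5]N` is a chain of three nitrogens, with a methyl and a formyl group on one end nitrogen. It splits into the triazene `C/[N:4]=[N:5]/N` and formaldehyde `O=[CH2:3]`: C3-H5 forms, while N5-H5 and N4-C3 break. At the far side, where the path ends, the product molecules lie side by side in one complex.

In e, and in the order reactant end of the path, transition state, product end, the named atoms bear these IAO charges, at B3LYP-D3(BJ)/def2-SVP: H5 0.25, 0.04, 0.13; N5 -0.22, -0.03, -0.04; N4 -0.08, -0.20, -0.26; C3 0.28, 0.17, 0.14.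

H5 starts on the middle nitrogen of the chain and finishes on the formyl carbon, and on the way to the transition state H5 has become more negative by 0.21 e: the largest such shift among the named atoms. N5 is that middle nitrogen, with the amino group on one side and N4 on the other, and the largest shift toward positive charge among the named atoms on the way to the transition state is N5's: 0.19 e. Summed without regard to sign, the charge on the named atoms is smaller at the transition state than at either end of the path.

Again reactant end, transition state, product end of the path: the Wiberg orders (IAO basis, at B3LYP-D3(BJ)/def2-SVP) of the bonds that change: C3-H5 0.00, 0.52, 0.89; N5-H5 0.89, 0.30, 0.00; N4-C3 1.23, 0.87, 0.02; N4-N5 1.00, 1.02, 1.72.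

N5-H5 is the bond of the middle nitrogen to its hydrogen, N4-C3 the bond that ties the formyl group to the chain, and both are sides of the ring of four reacting atoms at the transition state; of the bonds that form or break, N5-H5, which breaks, has come furthest at the transition state, 66% of its change in bond order, and N4-C3, which breaks, least, 30%. The Wiberg orders of an atom's own changing bonds, summed at the reactant end of the path, then at the transition state, then at the product end: H5 (C3-H5 and N5-H5): 0.89, 0.82, 0.89, with less than 0.10 between the three; N5 (N5-H5 and N4-N5): 1.89, 1.32, 1.72, with its lowest value at the transition state.

For this passage of H5 across to the formyl carbon, the calculation gives a barrier of 74.1 kcal/mol in electronic energy above the minimum at the reactant end of the path at ωB97M-V/def2-TZVP//B3LYP-D3(BJ)/def2-SVP in the gas phase.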